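The bonds to be made and broken, each between named atoms, stand in the reaction as drawn: `C[CH2:2][OH:1].O=[C:8]=[NH:5]>>C[CH:2]=[O:1].O=[CH:8][NH2:5]`. This step is classed by the bonds that change in it: a carbon-hydrogen bond forms, a hydrogen-nitrogen bond forms, a carbon-hydrogen bond breaks, a hydrogen-oxygen bond breaks, a carbon-oxygen single bond becomes a double bond and a carbon-nitrogen double bond becomes a single bond; the other members are steps that start from two molecules, taken from a public data set and computed anew, that share this pattern. The class takes in which changing bonds share an atom and leaves out all else in a structure; in size the members go up to 8 non-hydrogen atoms.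

C8-H2 and N5-H1 have to be made, and C2-H2 and O1-H1 have to be broken. Ethanol, `C[CH2:2][OH:1]`, carries C2 as its methylene carbon, which bears a methyl group, the hydrogen H2 and a further hydrogen with no label; O1 is its hydroxyl oxygen, bonded to C2 and H1. Isocyanic acid, `[NH:5]=[C:8]=O`, is a chain of three heavy atoms: C8 stands between N5 and an oxygen atom, double-bonded to each, and N5 bears one hydrogen of its own. H2 passes from C2 to C8, and H1 passes from O1 to N5. At the saddle point the reacting atoms C2, H2, C8, N5, H1 and O1 form a ring of six atoms. C2-O1 rises to a double bond and N5-C8 drops to a single bond. Two new molecules result: acetaldehyde, `C[CH:2]=[O:1]`, with its carbonyl group at C2, and formamide, `[NH2:5][CH:8]=O`, in which C8 bears the former H2 and N5 bears two hydrogens.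

The geometries come from B3LYP-D3(BJ)/def2-SVP; the barriers, electronic energies in the gas phase, count from the separated molecules. This step's barrier is 38.5 kcal/mol at M06-2X/def2-TZVP and 38.7 kcal/mol at ωB97M-V/def2-TZVP: it moves by +0.2 kcal/mol. The class's own record, 31 steps computed alike: a median move of 0.0 kcal/mol, eight of ten from -1.0 kcal/mol to +0.5 kcal/mol: this step lies inside that span. A small median move, 0.0 kcal/mol: the allowance is what to mind; take the barrier at M06-2X/def2-TZVP of a next step computed alike and add the median of its class; the barrier at ωB97M-V/def2-TZVP should lie within 1.0 kcal/mol of that: the sum lay that near in eight of ten or more of the steps counted. With nothing added this step's barriers at M06-2X/def2-TZVP and at ωB97M-V/def2-TZVP lie 0.2 kcal/mol apart; once the median is added the distance is 0.2 kcal/mol (the sum: 38.5 kcal/mol): within the allowance. This step belongs to the 31 steps counted.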